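In `COC/[N:6]=[C:4](C)/[CH:7]=[C:2](/C)[O:9][C:3](C)=O>>COC[N:6](/[C:4](C)=[CH:7]\[C:2](C)=[O:9])[C:3](C)=O`, N6-C3 forms and O9-C3 breaks. As drawn, from left to right, this step is a 1,5-shift of an acyl group from oxygen to nitrogen. The molecule on the left is an open chain, an imine at one end and an enol acetate at the other, with the imine nitrogen N6 and the enol oxygen O9 at the two ends of the run N6, C4, C7, C2, O9. The acetyl group, with its carbonyl carbon C3, is attached to O9. The molecule on the right is also an open chain, an enamide with a ketone on the end of its carbon-carbon double bond. The new bond is N6-C3, which puts the acetyl group on nitrogen. O9-C3 breaks, and O9 becomes the ketone oxygen. The run between them is redrawn in the same step: N6-C4 drops to a single bond, C4-C7 rises to a double bond, C7-C2 drops to a single bond, and C2-O9 rises to a double bond. A methoxymethyl group sits on N6, which on the right is bonded to three carbons, C3 among them. C3 carries a methyl group and its carbonyl oxygen. C4 and C2 each bear a methyl group, and C7 bears one hydrogen. No atom carries a formal charge on either side. In this class one molecule becomes another; a single level serves throughout, B3LYP-D3(BJ)/def2-SVP in the gas phase, for geometries and harmonic frequencies too; both reaction energies are taken between the reactant and the product, each at its lowest located minimum, the reactant side's energy being taken off the product side's. In electronic energy the reaction energy is -14.1 kcal/mol, with zero-point energy -13.3 kcal/mol: this step's correction comes to +0.8 kcal/mol. Every vibration keeps some energy even at absolute zero, its zero-point energy; no molecule is gained or lost here, so the correction reflects stiffer or softer vibrations, not more or fewer of them. Over 14,077 computed steps of every class in which one molecule becomes another (up to 26 non-hydrogen atoms), the median of the corrections is 0.0 kcal/mol and four in five fall between -0.9 kcal/mol and +1.8 kcal/mol; so a step of no known class is estimated by its electronic reaction energy unchanged, with 1.8 kcal/mol as the margin. Narrowed to this class (156 counted steps) the median correction is +0.8 kcal/mol and four in five fall between +0.3 kcal/mol and +1.3 kcal/mol; this step's own correction lies inside that range. For a further step of the class: add 0.8 kcal/mol to its electronic reaction energy to obtain the one with zero-point energy; margin 0.5 kcal/mol, that range's farthest reach from its median; such a margin covers the correction alone and says nothing of how accurate either reaction energy is. Worked on this step, the rule by the count of molecules keeps -14.1 kcal/mol; computed: -13.3 kcal/mol; 0.8 kcal/mol apart, inside the count's margin of 1.8 kcal/mol. With the class's median, -14.1 kcal/mol plus 0.8 kcal/mol, the estimate for this step, -13.3 kcal/mol, meets the computed value to the tenth; here the class's rule comes nearer.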